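`c1cc(ccc1S(N[C@@H:5]([CH:1]1[CH2:4][CH2:6][CH2:2][CH2:3][CH2:7]1)CO)(=O)=O)Cl`

The carbon ring C1-C4-C6-C2-C3-C7 is the part that moves, and it is the answer to your question about what folds here. Here is the whole molecule: `c1cc(ccc1S(N[C@@H:5]([CH:1]1[CH2:4][CH2:6][CH2:2][CH2:3][CH2:7]1)CO)(=O)=O)Cl`. The step is a cyclohexane ring leaving its chair. Every bond stays whole, and start and end are drawn alike; the folding of the ring is all that differs. C1 is the one ring atom with a branch, while C4, C6, C2, C3 and C7 carry hydrogens alone. The branch begins at the stereocentre C5, which holds a hydroxymethyl arm and a nitrogen, and that nitrogen leads through a sulfonyl group to a para-chlorophenyl ring. The energies and geometries rest on OrbMol v2, which is a neural network potential. The drawing gives the bonds and leaves the fold of the ring open. Which way does the branch at C1 point in the starting chair, and is that chair the lower of the two? What shape does the ring reach, and what does the journey cost? Begin with the branch. C5 on C1 is axial in the starting chair. Whether this chair is the lower of the two was not computed. Now follow the ring along the path. The two minima are a chair and a twist-boat. The total pucker of the ring is 0.57 Å in the chair, 0.57 Å at the transition state and 0.76 Å in the twist-boat. Then come the energies. Values are gas-phase electronic energy, measured from the starting minimum. Leaving the chair costs a 9.7 kcal/mol barrier. The path started from a single starting conformer. The end lies 5.5 kcal/mol above the start. The potential imitates ωB97M-V/def2-TZVPD. The step also carries a return barrier of 4.2 kcal/mol. The step stops short of the other chair, which was not calculated.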